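Take the drawing first and ask what sits at the reacting atoms: `C[Si](C)(C)C/[C:7](=[N:5]\C)[O:2][C:1](C)=O>>C[Si](C)(C)C[C:7]([N:5](C)[C:1](C)=O)=[O:2]`. As drawn, from left to right, this step is a Mumm rearrangement. What is the reactant? It is an isoimide. At its centre stands C7, which carries a trimethylsilylmethyl group, a double bond to N5 and a single bond to O2. N5 bears a methyl group. O2 links C7 to C1, the carbonyl carbon of an acetyl group. How far apart are the atoms that must meet? N5 and C1 stand three bonds apart in the reactant, along the chain N5, C7, O2, C1. Which bonds change? You look at C1 and see that the new bond N5-C1 forms and that O2-C1 breaks. At C7, the bond C7-O2 rises to a double bond, and C7-N5 drops to a single bond. And what do you have in the product? You have an imide: N5 now bears three carbons, namely its methyl group, C1 and C7, and O2 is now the carbonyl oxygen on C7. In this class one molecule passes through the saddle point; level, geometries and harmonic frequencies: B3LYP-D3(BJ)/def2-SVP, gas phase; both barriers count from the reactant at its lowest located minimum. To the electronic barrier is added the change in zero-point energy, the energy that a molecule's vibrations keep even at absolute zero. -0.9 kcal/mol: that is the correction of this step, whose barrier is 17.7 kcal/mol in electronic energy and 16.8 kcal/mol with zero-point energy. Counted over 155 of the class's steps, the correction has a median of -0.8 kcal/mol; the middle four fifths reach from -1.1 kcal/mol to -0.6 kcal/mol; the step told here lies inside that range. To estimate a further step of this class, take 0.8 kcal/mol off its electronic barrier and expect to be within 0.3 kcal/mol, as for at least four in five counted steps. Here: 17.7 kcal/mol less 0.8 kcal/mol leaves 16.9 kcal/mol, against 16.8 kcal/mol computed: 0.1 kcal/mol apart, inside the margin.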